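Which groups sit on the reacting atoms? In `O=[C:2]=[CH:1]F` the carbon C1 carries a fluorine and a hydrogen and is double-bonded to C2, and C2 is double-bonded to an oxygen that stays outside the new ring. In `[O:4]=[CH:7]CC1CCCC1` the aldehyde carbon C7 carries a hydrogen, is double-bonded to O4, and is joined to a methylene group that leads to a cyclopentane ring. The product `O=C1O[C@@H](CC2CCCC2)[C@@H]1F` contains a four-membered ring of three carbons and one oxygen.

Reading the labels across the arrow, C1-C7 forms and C2-O4 forms. C1 and C2 come from one molecule and C7 and O4 from the other, so each new bond joins the two partners. C1-C2 drops to a single bond, and C7-O4 drops to a single bond. The fluorine stays on C1 and the methylene group stays on C7.

That much is bookkeeping. What has to be known lies beyond the drawing: is there a stop on the way, where does the transition state lie, how high is the barrier, and do the two new bonds change together or one after the other?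

The terms need fixing before any number can be trusted. Energies are given in electronic energy at B3LYP-D3(BJ)/def2-SVP in the gas phase, unless something else is named, and a barrier is counted from the complex of the two partners. For the bonds, bond orders are Wiberg bond orders in the IAO basis.

Is there a stop on the way from the two partners to the ring? The path runs in one stage.

The next thing to inspect is the top of the climb, with the distances C1-C7 and C2-O4 in view. There, at 24% of the stretch of the path in which the bonds change the electronic energy at B3LYP-D3(BJ)/def2-SVP in the gas phase is 15.4 kcal/mol above the complex of the two partners, with C1-C7 at 2.49 Å (bond order 0.22), C2-O4 at 1.75 Å (0.46). Is that the transition state, and where does it lie? The transition state comes at 24% of the stretch of the path in which the bonds change. A position on the path needs a verdict in terms of the bonds themselves. Judged by how far the bond changes have come, the transition state is early.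

How high is this climb, and what does a second method make of it? The calculation finds a barrier in electronic energy above the complex of the two partners at B3LYP-D3(BJ)/def2-SVP in the gas phase that comes to 15.4 kcal/mol. Right beside it stands a barrier in electronic energy above the complex of the two partners at ωB97M-V/def2-TZVP//B3LYP-D3(BJ)/def2-SVP in the gas phase that comes to 17.2 kcal/mol.

Do the two new bonds change together or one after the other? A length at a single point cannot answer that, and each bond needs its own marker along the path. C1-C7 reaches half of its change at 41% of the stretch of the path in which the bonds change, and C2-O4 reaches half of its change at 28% of that stretch.

The remaining place to inspect is the product end, where C1, C2, C7 and O4 make up the ring of the drawn product. What do the two new bonds look like there, and where does the energy stand? There, at 99% of the stretch of the path in which the bonds change the electronic energy at B3LYP-D3(BJ)/def2-SVP in the gas phase is 23.2 kcal/mol below the complex of the two partners, with C1-C7 at 1.64 Å (bond order 0.92), C2-O4 at 1.38 Å (1.00).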